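`CCC/[CH:5]=[S+:4]/[O-:3].FC(F)(F)[C:7]#[C:9]C(F)(F)F`

The bonds we have to make are C5-C7 and O3-C9, and we write them against the reaction as drawn: `CCC/[CH:5]=[S+:4]/[O-:3].FC(F)(F)[C:7]#[C:9]C(F)(F)F>>CCC[C@@H:5]1[S:4][O:3][C:9](C(F)(F)F)=[C:7]1C(F)(F)F`. The step drawn here, read from left to right, is a 1,3-dipolar cycloaddition of a sulfine (a thiocarbonyl oxide) to an alkyne. Let us read the left-hand side slowly. C5 carries the propyl chain and a hydrogen, and it is double-bonded to S4. S4 holds a formal positive charge, and O3, bonded to S4, holds the formal negative one. So C5, S4 and O3 are the three atoms of the sulfine unit. The other partner is a triple bond between C7 and C9. Both of these carbons carry a trifluoromethyl group, so the alkyne reads identically from either end; the labels C7 and C9 only tell us which carbon meets C5 and which meets O3.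

Now the right-hand side. The ring as drawn has five atoms, and we can walk round it: C5, S4, O3, C9, C7, and back to C5. No bond is drawn as breaking outright. C5-S4 drops to a single bond. C7-C9 drops to a double bond. The formal charges of the left-hand side are gone from the drawing, and the propyl chain stays on C5.

That leaves us with questions for the board. Where along the path does the transition state lie? How high is it? And do C5-C7 and O3-C9 change together or one after the other?

We need two conventions for the answers. What follows is electronic energy at B3LYP-D3(BJ)/def2-SVP in the gas phase wherever nothing else is named, with each barrier counted from the complex of the two partners. By bond order is meant the Wiberg bond order in the IAO basis, by charge the IAO charge.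

Let us put a finger on the two gaps that have to close, the one from C5 to C7 and the one from O3 to C9. 2% into the stretch of the path in which the bonds change, the electronic energy at B3LYP-D3(BJ)/def2-SVP in the gas phase stands at 5.1 kcal/mol above the complex of the two partners; C5-C7 is 2.79 Å long (bond order 0.05), O3-C9 is 2.46 Å long (0.08).

The next thing to locate is the saddle point itself. The transition state comes at 41% of the stretch of the path in which the bonds change. Judged by how far the bond changes have come, the transition state is early. For the climb to it the calculation gives an 11.2 kcal/mol barrier in electronic energy above the complex of the two partners at B3LYP-D3(BJ)/def2-SVP in the gas phase. Right beside it stands a 17.8 kcal/mol barrier in electronic energy above the complex of the two partners at ωB97M-V/def2-TZVP//B3LYP-D3(BJ)/def2-SVP in the gas phase.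

What about the two new bonds at that saddle point? At the transition state, O3-C9 and C5-C7 are about equally far along. And over the whole stretch, where does each one reach its midpoint? O3-C9 is half changed at 53% of the stretch of the path in which the bonds change, and C5-C7 is half changed at 56% of that stretch. Along the path the bonds change in one stage.

Now we move along to the point where the stretch closes, and we read the same two distances again, this time with the ring of five atoms in view. 99% into the stretch of the path in which the bonds change, the electronic energy at B3LYP-D3(BJ)/def2-SVP in the gas phase stands at 37.3 kcal/mol below the complex of the two partners; C5-C7 is 1.62 Å long (bond order 0.95), O3-C9 is 1.37 Å long (1.06). The point at 99% of that stretch is not the path's end: its energy stands 25.7 kcal/mol above the minimum at the product end of the path. Over the whole path the calculation finds a -63.0 kcal/mol reaction energy in electronic energy between the minima at the two ends of the path at B3LYP-D3(BJ)/def2-SVP in the gas phase. The def2-SVP basis is too small for the bonds of oxidised sulfur. This step's reaction energy is better taken from ωB97M-V/def2-TZVP, which on the same geometries gives -53.8 kcal/mol.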